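At the reactant end of the path the two molecules lie side by side and every bond is still as drawn. The azide `CC(C)[N:2]=[N+:3]=[N-:7]` carries an isopropyl group on N2, and N2 is joined through the central, formally positive N3 to the terminal, formally negative N7. Its partner is `C/[CH:1]=[CH:6]/C=O`, an alkene in which C1 bears a methyl group and C6 bears the aldehyde group. The product is `CC(C)[N:2]1[N:3]=[N:7][C@@H:1](C)[C@@H:6]1C=O`, a ring of five atoms made up of N2, N3, N7, C1 and C6. Reading the two sides against each other gives the list of changes. N2-C6 forms. N7-C1 forms. The alkene bond C6-C1 drops to a single bond, and so does N2-N3, while N3 and N7 stay joined by a double bond in the drawing of the product. At the transition state the reacting atoms form a ring of five atoms, and the alkene partner is in its s-trans shape.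

Several things are left open by the drawings. How long are the two new bonds at successive places along the path, and what bond orders go with those lengths? Where on the path does the transition state lie? How high is the barrier? Does the path hold one stage or several?

Two conventions are needed to follow the answers: the charges are IAO charges and the bond orders are of Wiberg's kind, in the IAO basis. For the energies, energies are given in electronic energy at B3LYP-D3(BJ)/def2-SVP in the gas phase, unless something else is named, and a barrier is counted from the complex of the two partners.

The place to look on the reactant side is the pair of gaps between the ends of the azide and the two alkene carbons: 26% into the stretch of the path in which the bonds change, the electronic energy at B3LYP-D3(BJ)/def2-SVP in the gas phase stands at 15.7 kcal/mol above the complex of the two partners; N2-C6 is 2.34 Å long (bond order 0.13), N7-C1 is 2.32 Å long (0.17).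

The next thing to locate is the top of the profile. In the calculation, the transition state lies at 48% of the stretch of the path in which the bonds change. The geometry at that place is given by the same two contacts: 48% into the stretch of the path in which the bonds change, the electronic energy at B3LYP-D3(BJ)/def2-SVP in the gas phase stands at 20.0 kcal/mol above the complex of the two partners; N2-C6 is 2.13 Å long (bond order 0.32), N7-C1 is 2.04 Å long (0.43). As for its character, judged by how far the bond changes have come, the transition state is early. The climb from the complex is a barrier of 20.0 kcal/mol in electronic energy above the complex of the two partners at B3LYP-D3(BJ)/def2-SVP in the gas phase. A single-point energy on the same geometries yields a barrier of 23.7 kcal/mol in electronic energy above the complex of the two partners at ωB97M-V/def2-TZVP//B3LYP-D3(BJ)/def2-SVP in the gas phase.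

How far along the path does each new bond reach the middle of its change? For the bond at the substituted nitrogen, N2-C6 is half changed at 62% of the stretch of the path in which the bonds change. For the bond at the terminal nitrogen, N7-C1 is half changed at 53% of that stretch. On the number of stages, the path runs in one stage.

What remains is the product end, where the five atoms N2, N3, N7, C1 and C6 make up the closed ring and the two contacts can be read as ring bonds: 98% into the stretch of the path in which the bonds change, the electronic energy at B3LYP-D3(BJ)/def2-SVP in the gas phase stands at 5.9 kcal/mol below the complex of the two partners; N2-C6 is 1.60 Å long (bond order 0.87), N7-C1 is 1.53 Å long (0.94).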